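In `C[CH:6]([OH:1])[NH:5][C:3](=O)O`, C6 carries a methyl group, one hydrogen and the hydroxyl group of O1, and it is bonded to N5. N5 carries one hydrogen and links C6 to C3. C3 is the carbon of a carboxyl group: it bears a carbonyl oxygen and a second hydroxyl group, and its remaining bond goes to N5. The molecule is a carbamic acid whose nitrogen bears a hydroxyethyl group, with the nitrogen and a hydroxyl group on one carbon. The step as drawn is `C[CH:6]([OH:1])[NH:5][C:3](=O)O>>[H]/[N:5]=[CH:6]/C.O=[C:3](O)[OH:1]`, and it splits this one molecule into two: the imine `[H]/N=C/C` and carbonic acid `O=C(O)O`. Steps of two public data sets, computed anew, with the same pattern of forming, breaking and order-changing bonds between the same elements make up its class.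

The four reacting atoms are two carbons, one oxygen and one nitrogen. No atom carries a formal charge on either side of the arrow. One bond forms in the step, C3-O1, and two bonds break, N5-C3 and C6-O1. The hydroxyl group of O1 thereby changes its carbon, from C6 to C3. C6-N5 rises to a double bond. At the saddle point the reacting atoms C3, O1, C6 and N5 form a ring of four atoms. In the products, C3 bears three oxygens, O1 among them, and N5 bears one hydrogen and a double bond to C6, which keeps its methyl group and its hydrogen.

Electronic energies in the gas phase, barriers from the minimum at the reactant end of the path; both levels on geometries from B3LYP-D3(BJ)/def2-SVP. -3.4 kcal/mol: by so much this step's barrier moves from M06-2X/def2-TZVP, 67.7 kcal/mol, to ωB97M-V/def2-TZVP, 64.3 kcal/mol. Eight of ten of the 143 steps of its class computed alike show a move between -3.8 kcal/mol and -2.0 kcal/mol, with a median of -3.2 kcal/mol: this step lies inside that span. In eight of ten or more of these steps the class's median, added to the barrier at M06-2X/def2-TZVP, gave the barrier at ωB97M-V/def2-TZVP to within 1.2 kcal/mol: on a next step of the class computed alike allow for that much. On this step itself 67.7 kcal/mol with the median added gives 64.5 kcal/mol, 0.2 kcal/mol from the 64.3 kcal/mol at ωB97M-V/def2-TZVP: within that allowance; taken as it is, the barrier at M06-2X/def2-TZVP misses that at ωB97M-V/def2-TZVP by 3.4 kcal/mol; this step is one of the 143 steps counted.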